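The question is what "the barrier" of this step means, given that one saddle point can be quoted as several numbers. In the nitrone `[O-:3][N+:6]1=[CH:5]CCCC1`, the ring carbon C5 bears one hydrogen and a double bond to the positively charged N6, and N6 also carries the negatively charged O3; both C5 and N6 belong to a six-membered ring. In the alkyne `C[C:4]#[C:1]c1ccoc1`, C4 bears a methyl group and C1 bears a furan ring. The step as drawn is `C1CC[CH:5]=[N+:6]([O-:3])C1.C[C:4]#[C:1]c1ccoc1>>C[C:4]1=[C:1](c2ccoc2)[C@H:5]2CCCC[N:6]2[O:3]1`. The step drawn here, read from left to right, is a 1,3-dipolar cycloaddition of a nitrone to an alkyne. Two bonds form, C5-C1 and O3-C4. C5-N6 drops to a single bond, and the product keeps a double bond between C1 and C4.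

The forecaster reasoned that the cyclic nitrone was a fairly reactive partner. It judged the furan ring to be only weakly activating on a disubstituted alkyne. Loss of conjugation between that ring and the triple bond should cost a little energy at the transition state. The forecaster argued that new single bonds replacing two pi bonds should make the step strongly downhill. It assumed that the product double bond would stay conjugated with the furan ring.

Energies are given in electronic energy at ωB97M-V/def2-TZVP//B3LYP-D3(BJ)/def2-SVP in the gas phase and a barrier is counted from the separated molecules, unless something else is named. The calculation arrives at a 9.6 kcal/mol barrier at ωB97M-V/def2-TZVP//B3LYP-D3(BJ)/def2-SVP in the gas phase, in electronic energy, above the separated molecules. Concerning the barrier, the blind forecast of 17.0 kcal/mol for the barrier in electronic energy above the separated molecules at ωB97M-V/def2-TZVP//B3LYP-D3(BJ)/def2-SVP in the gas phase lies 7.4 kcal/mol over the calculated value.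

Zero-point energy comes in next and gives a 10.7 kcal/mol barrier at ωB97M-V/def2-TZVP//B3LYP-D3(BJ)/def2-SVP in the gas phase, in electronic energy with zero-point energy, above the separated molecules. Enthalpy brings a 10.2 kcal/mol barrier at ωB97M-V/def2-TZVP//B3LYP-D3(BJ)/def2-SVP in the gas phase, in enthalpy, above the separated molecules. The free energy then shows a 24.0 kcal/mol barrier at ωB97M-V/def2-TZVP//B3LYP-D3(BJ)/def2-SVP in the gas phase, in free energy (harmonic, 1 atm), above the separated molecules. On the geometry's own level, at B3LYP-D3(BJ)/def2-SVP in the gas phase, free energy (harmonic, 1 atm) in place of electronic energy raises the barrier, counted from the separated molecules, by 14.4 kcal/mol. Low modes after Grimme bring a 24.7 kcal/mol barrier at ωB97M-V/def2-TZVP//B3LYP-D3(BJ)/def2-SVP in the gas phase, in free energy (low modes after Grimme, 1 atm), above the separated molecules. For dissolved species, the standard state of a free energy is the reference concentration at which each molecule is counted, here the molar one, in place of a reference pressure. On that footing the harmonic treatment gives a 22.1 kcal/mol barrier at ωB97M-V/def2-TZVP//B3LYP-D3(BJ)/def2-SVP in the gas phase, in free energy (harmonic, 1 M), above the separated molecules. The Grimme treatment gives a 22.8 kcal/mol barrier at ωB97M-V/def2-TZVP//B3LYP-D3(BJ)/def2-SVP in the gas phase, in free energy (low modes after Grimme, 1 M), above the separated molecules.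

The level of theory is the other thing that varies, while the structures stay as they are. With the saddle point and the minima on both sides kept as optimised at B3LYP-D3(BJ)/def2-SVP, the barrier in electronic energy above the separated molecules in the gas phase comes to 5.4 kcal/mol at B3LYP-D3(BJ)/def2-SVP, 7.6 kcal/mol at M06-2X/6-31G(d), 11.8 kcal/mol at M06-2X/def2-TZVP, 10.6 kcal/mol at ωB97X-D/6-311+G(d,p) and 9.6 kcal/mol at ωB97M-V/def2-TZVP. Taking the other levels in turn, with B3LYP-D3(BJ)/def2-SVP as the reference, M06-2X/6-31G(d)//B3LYP-D3(BJ)/def2-SVP gives a barrier, counted from the separated molecules, that is 2.2 kcal/mol higher, in electronic energy in the gas phase. Next, with B3LYP-D3(BJ)/def2-SVP as the reference, M06-2X/def2-TZVP//B3LYP-D3(BJ)/def2-SVP gives a barrier, counted from the separated molecules, that is 6.4 kcal/mol higher, in electronic energy in the gas phase. Finally, with B3LYP-D3(BJ)/def2-SVP as the reference, ωB97X-D/6-311+G(d,p)//B3LYP-D3(BJ)/def2-SVP gives a barrier, counted from the separated molecules, that is 5.2 kcal/mol higher, in electronic energy in the gas phase.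

The path leads on to the product. The two minima show a -42.0 kcal/mol reaction energy at ωB97M-V/def2-TZVP//B3LYP-D3(BJ)/def2-SVP in the gas phase, in electronic energy, between the minima at the two ends of the path. The optimisation level has a -37.7 kcal/mol reaction energy at B3LYP-D3(BJ)/def2-SVP in the gas phase, in electronic energy, between the minima at the two ends of the path. The relaxed molecules give a -50.3 kcal/mol reaction energy at ωB97M-V/def2-TZVP//B3LYP-D3(BJ)/def2-SVP in the gas phase, in electronic energy, between the separate, relaxed molecules of the two sides. The blind forecast of -35.0 kcal/mol for the reaction energy in electronic energy between the separate, relaxed molecules of the two sides at ωB97M-V/def2-TZVP//B3LYP-D3(BJ)/def2-SVP in the gas phase lies 15.3 kcal/mol over the calculated value.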